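When `C=C/C=C/F` meets `C=C(C)C=O`, which carbon joins which, and does the formyl group end up endo or exo?

Labelled, one of the ways it can go reads `F/[CH:1]=[CH:4]/[CH:2]=[CH2:6].C[C:8](C=O)=[CH2:7]>>C[C@:8]1(C=O)[C@@H:1](F)[CH:4]=[CH:2][CH2:6][CH2:7]1`. C1 carries the fluorine and C6 is the bare methylene end of the diene. On the other molecule, C8 carries the methyl and formyl groups and C7 is the methylene end. Whichever way the molecules line up, two new carbon-carbon bonds form and a six-membered ring closes. C2-C4 rises to a double bond, while C6-C2, C4-C1 and C7-C8 drop to single bonds.

The fork comes at the pairing. On the ortho paths C6-C7 and C1-C8 form. C1, with its fluorine, then sits next to C8 in the ring. On the meta paths C6-C8 and C1-C7 form, and C7 stands between C1 and C8. Each pairing has an endo and an exo version, named by the formyl group. The endo ortho path leads to `C[C@@]1(C=O)CCC=C[C@@H]1F`, the exo meta path to `C[C@]1(C=O)CC=C[C@H](F)C1`, the exo ortho path to `C[C@]1(C=O)CCC=C[C@@H]1F` and the endo meta path to `C[C@@]1(C=O)CC=C[C@H](F)C1`. At each transition state the reacting atoms form a ring of six atoms.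

What does each path look like at that point, and what barrier does each show? Can the endo and exo versions of the ortho pairing be told apart?

Two conventions come before any figures. The charges are IAO charges and the bond orders are of Wiberg's kind, in the IAO basis, at B3LYP-D3(BJ)/def2-SVP. Unless the sentence names something else, read every energy as electronic energy at ωB97M-V/def2-TZVP on geometries from B3LYP-D3(BJ)/def2-SVP in the gas phase and every barrier as measured from the separated molecules.

Begin with the endo ortho path, where the new bonds are C6-C7 and C1-C8: C6-C7 stands at 46% of its change in bond order at the transition state of the endo ortho path, and C1-C8 stands at 18% of its change in bond order. This path has a 19.0 kcal/mol barrier in electronic energy above the separated molecules at ωB97M-V/def2-TZVP//B3LYP-D3(BJ)/def2-SVP in the gas phase on the endo ortho path.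

Next comes the exo meta path, with C6-C8 and C1-C7 as its new bonds: C6-C8 stands at 23% of its change in bond order at the transition state of the exo meta path, and C1-C7 stands at 44% of its change in bond order. This path has a 20.1 kcal/mol barrier in electronic energy above the separated molecules at ωB97M-V/def2-TZVP//B3LYP-D3(BJ)/def2-SVP in the gas phase on the exo meta path.

The exo ortho path makes the same bonds as the endo ortho one: C6-C7 stands at 46% of its change in bond order at the transition state of the exo ortho path, and C1-C8 stands at 20% of its change in bond order. Here the calculation comes to a 19.4 kcal/mol barrier in electronic energy above the separated molecules at ωB97M-V/def2-TZVP//B3LYP-D3(BJ)/def2-SVP in the gas phase on the exo ortho path.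

The endo meta path remains: C6-C8 stands at 22% of its change in bond order at the transition state of the endo meta path, and C1-C7 stands at 44% of its change in bond order. Its transition state comes with a 19.9 kcal/mol barrier in electronic energy above the separated molecules at ωB97M-V/def2-TZVP//B3LYP-D3(BJ)/def2-SVP in the gas phase on the endo meta path.

Now the four go side by side. The series has a range of 1.1 kcal/mol between the lowest and the highest value of the barrier in electronic energy above the separated molecules at ωB97M-V/def2-TZVP//B3LYP-D3(BJ)/def2-SVP in the gas phase in the series. Within the ortho pairing, the barrier in electronic energy above the separated molecules at ωB97M-V/def2-TZVP//B3LYP-D3(BJ)/def2-SVP in the gas phase of the endo ortho path and that of the exo ortho path lie 0.4 kcal/mol apart, which counts as about the same. The endo ortho path and the exo ortho path lie too close to name a winner. Across the two pairings, the barrier in electronic energy above the separated molecules at ωB97M-V/def2-TZVP//B3LYP-D3(BJ)/def2-SVP in the gas phase on the exo meta path, 20.1 kcal/mol, is higher than that on the endo ortho path, 19.0 kcal/mol. The barrier in electronic energy above the separated molecules at ωB97M-V/def2-TZVP//B3LYP-D3(BJ)/def2-SVP in the gas phase of the endo ortho path and that of the endo meta path lie 0.9 kcal/mol apart, which counts as about the same. Within the meta pairing, the barrier in electronic energy above the separated molecules at ωB97M-V/def2-TZVP//B3LYP-D3(BJ)/def2-SVP in the gas phase on the endo meta path, 19.9 kcal/mol, and that on the exo meta path, 20.1 kcal/mol, are about the same.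

Which new bond has come further at each transition state? For the ortho pairing, at the transition state of the endo ortho path, C1-C8 is less advanced than C6-C7, and C6-C7 is further along than C1-C8 at the transition state of the exo ortho path. For the meta pairing, at the transition state of the exo meta path, C1-C7 is further along than C6-C8, and C1-C7 is further along than C6-C8 at the transition state of the endo meta path.

How far along the path do these structures stand? The transition state is early in all four paths.

And the charge on C1, the carbon with the fluorine? The endo ortho path has 0.17 e on C1 at the transition state of the endo ortho path, and the endo meta path has 0.19 e on C1 at the transition state of the endo meta path.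

That leaves the products. In rising order of the reaction energy in electronic energy between the separate, relaxed molecules of the two sides at ωB97M-V/def2-TZVP//B3LYP-D3(BJ)/def2-SVP in the gas phase: the endo meta path, -44.7 kcal/mol, and the exo meta path, -44.4 kcal/mol, and the endo ortho path, -44.0 kcal/mol, and the exo ortho path, -43.9 kcal/mol, about the same.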